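In `FC(F)(F)[C:5]([CH:8]=[CH2:9])=[CH2:2].C[C:6](C)=[CH:3][N+](=O)[O-]>>C[C:6]1(C)[CH2:2][C:5](C(F)(F)F)=[CH:8][CH2:9][C@@H:3]1[N+](=O)[O-]`, the trifluoromethyl group sits on C5, an inner carbon of the diene, right next to the methylene end C2, while C9 is the other methylene end. On the alkene, two methyl groups sit on C6 and the nitro group sits on C3. As drawn, from left to right, this step is a Diels-Alder reaction. The new bonds are C2-C6 and C9-C3, so a ring of six carbons closes. C5-C2, C9-C8 and C3-C6 drop to single bonds, and C8-C5 rises to a double bond.

The forecaster reasoned that the nitro group on C3 would make this alkene a strongly electron-poor partner. It reasoned that the trifluoromethyl group on C5 would also draw electron density from the diene and weaken the electronic match. The two methyl groups on C6 were expected to make the new quaternary centre costly at the transition state. From the structures one would also expect energy to be released as two pi bonds give way to two sigma bonds. The forecaster expected three costs to trim that gain: the lost conjugation between the nitro group and the alkene, the new quaternary centre beside C3, and a trifluoromethyl-bearing alkene held in a six-membered ring.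

Unless the sentence names something else, read every energy as electronic energy at ωB97M-V/def2-TZVP on geometries from B3LYP-D3(BJ)/def2-SVP in the gas phase and every barrier as measured from the separated molecules. The calculation finds a barrier that comes to 19.1 kcal/mol above the separated molecules, in electronic energy at ωB97M-V/def2-TZVP//B3LYP-D3(BJ)/def2-SVP in the gas phase. On the height of that climb, the blind forecast of 26.0 kcal/mol for the barrier in electronic energy above the separated molecules at ωB97M-V/def2-TZVP//B3LYP-D3(BJ)/def2-SVP in the gas phase came out 6.9 kcal/mol too high.

The same saddle point can be quoted in other kinds of energy. Next in line stands a barrier that comes to 20.9 kcal/mol above the separated molecules, in electronic energy with zero-point energy at ωB97M-V/def2-TZVP//B3LYP-D3(BJ)/def2-SVP in the gas phase. Enthalpy brings a barrier that comes to 20.1 kcal/mol above the separated molecules, in enthalpy at ωB97M-V/def2-TZVP//B3LYP-D3(BJ)/def2-SVP in the gas phase. The free energy of activation is the free-energy difference between the saddle point and the starting state, the quantity that enters the rate of the step. Its first value is a barrier that comes to 35.1 kcal/mol above the separated molecules, in free energy (harmonic, 1 atm) at ωB97M-V/def2-TZVP//B3LYP-D3(BJ)/def2-SVP in the gas phase. The treatment of the low modes brings a barrier that comes to 35.6 kcal/mol above the separated molecules, in free energy (low modes after Grimme, 1 atm) at ωB97M-V/def2-TZVP//B3LYP-D3(BJ)/def2-SVP in the gas phase. A different standard state gives a barrier that comes to 33.2 kcal/mol above the separated molecules, in free energy (harmonic, 1 M) at ωB97M-V/def2-TZVP//B3LYP-D3(BJ)/def2-SVP in the gas phase. With both changes in place, the step has a barrier that comes to 33.7 kcal/mol above the separated molecules, in free energy (low modes after Grimme, 1 M) at ωB97M-V/def2-TZVP//B3LYP-D3(BJ)/def2-SVP in the gas phase.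

All of these values count from the separated molecules. A second starting point gives a barrier that comes to 24.7 kcal/mol above the complex of the two partners, in electronic energy at ωB97M-V/def2-TZVP//B3LYP-D3(BJ)/def2-SVP in the gas phase. The corresponding free-energy value is a barrier that comes to 28.0 kcal/mol above the complex of the two partners, in free energy (low modes after Grimme, 1 M) at ωB97M-V/def2-TZVP//B3LYP-D3(BJ)/def2-SVP in the gas phase. The gap between the two zeros has a figure of its own. Counted from the complex of the two partners the barrier in electronic energy at B3LYP-D3(BJ)/def2-SVP in the gas phase is 8.3 kcal/mol higher than counted from the separated molecules. The depth of the complex is no sharp number here: in a double-zeta basis close partners borrow each other's basis functions, and that lowers both the complex and the transition state by a few kcal/mol against the separated molecules.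

Where the step leads comes next. The blind forecast of -31.0 kcal/mol for the reaction energy in electronic energy between the separate, relaxed molecules of the two sides at ωB97M-V/def2-TZVP//B3LYP-D3(BJ)/def2-SVP in the gas phase came out 20.0 kcal/mol too high. The step has a reaction energy of -51.0 kcal/mol between the separate, relaxed molecules of the two sides, in electronic energy at ωB97M-V/def2-TZVP//B3LYP-D3(BJ)/def2-SVP in the gas phase. The path has a reaction energy of -45.0 kcal/mol between the minima at the two ends of the path, in electronic energy at ωB97M-V/def2-TZVP//B3LYP-D3(BJ)/def2-SVP in the gas phase. The same path shows a reaction energy of -40.6 kcal/mol between the minima at the two ends of the path, in electronic energy at B3LYP-D3(BJ)/def2-SVP in the gas phase.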